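`COC[C:4](=[O:6])[C@H:3](C)[Si:9](C)(C)C`

The structure as drawn is a ketone. The carbonyl carbon C4 carries O6 and a methoxymethyl group, and the neighbouring carbon C3 carries a hydrogen, a methyl group and a trimethylsilyl group, attached through Si9. The silicon thus sits on the carbon next to the carbonyl group, and the chain of atoms runs from Si9 through C3 and C4 to O6. The step under discussion is `COC[C:4](=[O:6])[C@H:3](C)[Si:9](C)(C)C>>COC/[C:4]([O:6][Si:9](C)(C)C)=[CH:3]/C`.

The step drawn here, read from left to right, is a 1,3-shift of a silyl group from carbon to oxygen.

Read from the drawing, Si9-C3 breaks and Si9-O6 forms. In the same step, C3-C4 rises to a double bond and C4-O6 drops to a single bond. The silicon keeps its three methyl groups, and the methoxymethyl group stays on C4. C3, drawn as a stereocentre in the reactant, ends as an alkene carbon with one hydrogen and the methyl group.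

How high is the saddle point between these two structures? Once a figure stands, what exactly is it a figure of? How far does it move when the level of theory changes on the same geometries, and how far when a continuum solvent enters? And where does the step end in energy?

A quoted barrier carries a convention, and the convention comes first: what follows is electronic energy at ωB97M-V/def2-TZVP on geometries from B3LYP-D3(BJ)/def2-SVP in the gas phase wherever nothing else is named, with each barrier counted from the reactant at its lowest located minimum. The calculation arrives at a barrier in electronic energy above the reactant at its lowest located minimum at ωB97M-V/def2-TZVP//B3LYP-D3(BJ)/def2-SVP in the gas phase that comes to 34.3 kcal/mol.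

That figure has companions on the same geometries. Set side by side, on the geometries optimised at B3LYP-D3(BJ)/def2-SVP, the saddle point's and those of the minima on both sides, the barrier in electronic energy above the reactant at its lowest located minimum in the gas phase comes to 38.4 kcal/mol at B3LYP-D3(BJ)/def2-SVP, 36.9 kcal/mol at B3LYP-D3(BJ)/6-31G(d), 38.0 kcal/mol at M06-2X/6-311+G(d,p) and 34.3 kcal/mol at ωB97M-V/def2-TZVP. Against the geometry's own level, going from B3LYP-D3(BJ)/def2-SVP to B3LYP-D3(BJ)/6-31G(d)//B3LYP-D3(BJ)/def2-SVP, in electronic energy in the gas phase, lowers the barrier, counted from the reactant at its lowest located minimum, by 1.5 kcal/mol. In the same comparison, going from B3LYP-D3(BJ)/def2-SVP to M06-2X/6-311+G(d,p)//B3LYP-D3(BJ)/def2-SVP, in electronic energy in the gas phase, moves the barrier, counted from the reactant at its lowest located minimum, by 0.4 kcal/mol, which counts as about the same.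

Continuum solvent comes last, in two solvents with two models each. With the first solvent, going from the gas phase to a conductor-like polarizable continuum model of acetonitrile at B3LYP-D3(BJ)/def2-SVP, in electronic energy, moves the barrier, counted from the reactant at its lowest located minimum, by 0.8 kcal/mol, which counts as about the same, and going from the gas phase to the SMD (solvation model based on density) continuum model of acetonitrile at B3LYP-D3(BJ)/def2-SVP, in electronic energy, moves the barrier, counted from the reactant at its lowest located minimum, by 0.7 kcal/mol, which counts as about the same. With the second, going from the gas phase to a conductor-like polarizable continuum model of toluene at B3LYP-D3(BJ)/def2-SVP, in electronic energy, moves the barrier, counted from the reactant at its lowest located minimum, by 0.4 kcal/mol, which counts as about the same, and going from the gas phase to the SMD (solvation model based on density) continuum model of toluene at B3LYP-D3(BJ)/def2-SVP, in electronic energy, moves the barrier, counted from the reactant at its lowest located minimum, by 0.5 kcal/mol, which counts as about the same.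

There remains the question of where the step leads. The path shows a reaction energy in electronic energy between the minima at the two ends of the path at B3LYP-D3(BJ)/def2-SVP in the gas phase that comes to -9.1 kcal/mol. The step ends with a reaction energy in electronic energy between the minima at the two ends of the path at ωB97M-V/def2-TZVP//B3LYP-D3(BJ)/def2-SVP in the gas phase that comes to -11.2 kcal/mol.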